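The forecaster thought of silicon at once. I write the step down before anything else: `C[Si:9](C)(C)[N:2]1C[C@H](C=O)[C:4]1=[O:1]>>C[Si:9](C)(C)[O:1][C:4]1=[N:2]C[C@@H]1C=O`.

As drawn, from left to right, this step is a 1,3-shift of a silyl group from nitrogen to oxygen.

I read the left side. There is a four-membered ring made of N2, a methylene carbon, a ring carbon with the formyl group on it, and C4. C4 carries O1 as a carbonyl oxygen. N2 carries the trimethylsilyl group. I read the right side. The silyl group now sits on O1, and the four-membered ring is still there. Si9-O1 forms and Si9-N2 breaks. N2-C4 rises to a double bond and C4-O1 drops to a single bond. That is all the drawing tells me, and I commit to it.

Now the reasoning from the structures alone. The forecaster pictured Si9 between N2 and O1 in a four-centre arrangement. It reasoned that the new silicon-oxygen bond should be stronger than the silicon-nitrogen bond it replaces. It argued that this gain would still fall short of the lost amide delocalization. The forecaster thought a double bond inside the four-membered ring would add to the cost. It concluded that the step should be uphill. The forecaster inferred that the transition state would resemble the product. A late transition state was expected on those terms. The forecaster expected the forming silicon-oxygen bond to be shorter there than the breaking silicon-nitrogen bond. The barrier came next in its thinking. The forecaster reasoned that the geometry would force acute angles at silicon and at C4. It judged that the product ring would add to the barrier.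

I turn to the calculation now, and I fix the ground for its energies: barriers are counted from the reactant at its lowest located minimum; unless something else is named they are given in enthalpy, in the gas phase, at ωB97X-D/def2-SVP//B3LYP-D3(BJ)/def2-SVP.

I start with the two ends of the step. The calculation gives a reaction energy of 13.8 kcal/mol in enthalpy between the separate, relaxed molecules of the two sides at ωB97X-D/def2-SVP//B3LYP-D3(BJ)/def2-SVP in the gas phase.

Now the climb. The step has a barrier of 40.2 kcal/mol in enthalpy above the reactant at its lowest located minimum at ωB97X-D/def2-SVP//B3LYP-D3(BJ)/def2-SVP in the gas phase. The blind forecast of 31.0 kcal/mol for the barrier in enthalpy above the reactant at its lowest located minimum at ωB97X-D/def2-SVP//B3LYP-D3(BJ)/def2-SVP in the gas phase lies 9.2 kcal/mol under the calculated value.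

I go to the silicon bonds, starting on the nitrogen side. The optimised structure has Si9-N2 measuring 1.79 Å at the reactant end of the path. Then comes Si9-N2 measuring 2.17 Å at the transition state. The forecast of 2.20 Å for Si9-N2 is 0.03 Å longer than the calculated value and counts as a hit.

I cross to the oxygen side. The computed geometry has Si9-O1 measuring 2.10 Å. The forecast of 1.90 Å for Si9-O1 is 0.20 Å shorter than the calculated value. The path closes on Si9-O1 measuring 1.74 Å at the product end of the path.

Lengths alone leave me short of a scale, and I want one. By bond order is meant the Wiberg bond order in the IAO basis, by charge the IAO charge, at B3LYP-D3(BJ)/def2-SVP.

I take the two silicon bonds again and read Si9-O1 with a bond order of 0.35 at the transition state and Si9-N2 with a bond order of 0.40. Around C4 stand N2-C4 with a bond order of 1.52 and C4-O1 with a bond order of 1.38.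

I check the charges atom by atom, each beside its start. For Si9 the pair is a charge of 1.20 e on Si9 at the reactant end of the path and a charge of 1.20 e on Si9 at the transition state. For N2 the pair is a charge of -0.45 e on N2 at the reactant end of the path and a charge of -0.41 e on N2 at the transition state. For O1 the pair is a charge of -0.45 e on O1 at the reactant end of the path and a charge of -0.50 e on O1 at the transition state.

Next I ask about the shape of the whole path. The path has a single stage, and along the path Si9-O1 and Si9-N2 change together.

How far has each bond come? Si9-O1 has covered 52% of the way to its product bond order at the transition state, and Si9-N2 has covered 50% of the way to its product bond order. On average the two forming and breaking bonds stand at 51% of their change in bond order, with a synchronicity of 0.98 at the transition state.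

As to the look of the saddle point, the blind forecast that the transition state would be late does not hold: the transition state is central.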